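How far does the barrier of this step depend on the kind of calculation, and what should I allow for on a next step like it?

Begin with the groups on the reacting atoms in `C#[C:5][CH2:2][N:4](O)[C:6](C)=O>>O[N:4]=[CH2:2].C#[C:5][C:6](C)=O`: N4 bears a hydroxyl group, C6 is a carbonyl carbon with a methyl group, C2 is a methylene carbon, and C5 is the inner carbon of a terminal alkyne.

This step is classed by the bonds that change in it: a carbon-carbon bond forms, a carbon-carbon bond breaks, a carbon-nitrogen bond breaks and a carbon-nitrogen single bond becomes a double bond; the other members are steps that start from one molecule, taken from two public data sets and computed anew, that share this pattern. For the class it counts which bonds change and which of them share an atom, nothing else in the molecule; no member has more than 10 non-hydrogen atoms.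

The reactant is a single open-chain molecule, an amide: N4 is the amide nitrogen, joined to C2 and to C6, and the alkyne is attached to C2 through C5. The alkyne carbon C5 changes partner in this step: C2-C5 breaks and C6-C5 forms, which carries the alkyne unit from the methylene carbon to the carbonyl carbon. N4-C6 breaks as well, the amide link is lost, and the one molecule comes apart into two. At the saddle point, C2, N4, C6 and C5 form a ring of four atoms. One product is a ketone, with C6 bearing the methyl group, the carbonyl oxygen and the alkyne; in the other, an oxime, C2-N4 rises to a double bond and N4 bears the hydroxyl group.

Geometries from B3LYP-D3(BJ)/def2-SVP; on them electronic energies in the gas phase, barriers from the minimum at the reactant end of the path. From B3LYP-D3(BJ)/def2-SVP to ωB97M-V/def2-TZVP this step's barrier goes from 85.4 kcal/mol to 88.0 kcal/mol: by +2.6 kcal/mol. That move has a median of +2.0 kcal/mol in its class (162 steps computed alike) and runs from -2.4 kcal/mol to +4.5 kcal/mol in eight of ten: this step lies inside that span. The class moves by +2.0 kcal/mol in the median, by less than its allowance; on a single step the median may help or not; the barrier at ωB97M-V/def2-TZVP of a next step computed alike is estimated by its barrier at B3LYP-D3(BJ)/def2-SVP with the class's median added, give or take 4.4 kcal/mol: eight of ten or more of the counted steps lay inside. If nothing is added, this step's barrier at B3LYP-D3(BJ)/def2-SVP is 2.6 kcal/mol off the one at ωB97M-V/def2-TZVP; adding the median gives 87.4 kcal/mol and leaves 0.6 kcal/mol: within the allowance. This step belongs to the 162 steps counted.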